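Look at the groups that sit on and next to the reacting atoms in this step, reading it from left to right: `CO[C:11]1=[CH:4][C@H:8]2[O:2][C:9](=O)[C@@H:7]1[C:6](SC)=[C:5]2C>>CO[c:11]1[cH:4][cH:8][c:5](C)[c:6](SC)[cH:7]1.O=[C:9]=[O:2]`. The step drawn here, read from left to right, is a retro-Diels-Alder loss of carbon dioxide from the bicyclic adduct of a 2-pyrone and an alkyne. What do you have on the left? You have a bicycle with two bridgehead carbons, C7 and C8, each carrying one hydrogen and linked by three bridges, and every ring in it has six members. One bridge is the lactone unit, in which C9 bears the carbonyl oxygen and is singly bonded to O2. Another runs through the doubly bonded pair C11 and C4, with a methoxy group on C11 and a hydrogen on C4. The third runs through the doubly bonded pair C6 and C5, with a methylthio group on C6 and a methyl group on C5. What flanks the reacting bridgeheads? C7 has C11 and C6 as neighbours, and C8 has C4 and C5. And on the right? You have two molecules: carbon dioxide, built from C9, its carbonyl oxygen and O2, and a benzene ring made of the six carbons C7, C11, C4, C8, C5 and C6. Which bonds are gone? C7-C9 breaks, and C8-O2 breaks. Is any bond new? No pair of atoms is bonded on the right that was unbonded on the left, and O2-C9 rises to a double bond. The geometries come from B3LYP-D3(BJ)/def2-SVP and stay the same at both levels; each reaction energy is taken between the separate, relaxed molecules of the two sides; all energies are electronic energies in the gas phase. This step's reaction energy reads -47.6 kcal/mol at B3LYP/def2-SVP and -42.0 kcal/mol at B3LYP-D3(BJ)/def2-SVP, a shift of +5.6 kcal/mol. Within the class, over 367 counted steps, the median shift is +5.7 kcal/mol and eight of ten fall between +5.4 kcal/mol and +6.4 kcal/mol; among those counted, this step lies inside that span. For a further step in this class, the reaction energy at B3LYP-D3(BJ)/def2-SVP is estimated as the one at B3LYP/def2-SVP plus 5.7 kcal/mol, give or take 0.7 kcal/mol, that span's farthest reach from its median; what the margin covers is the shift's spread among the counted steps, not the error of either level. This step by the rule: -47.6 kcal/mol plus 5.7 kcal/mol comes to -41.9 kcal/mol, where B3LYP-D3(BJ)/def2-SVP gives -42.0 kcal/mol; the difference, 0.1 kcal/mol, is inside the margin.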